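In the step `C/[N:3]=[N+:6](\C)[N-:4]c1cccc(F)c1.FC(F)(F)[C:2]#[CH:7]>>C[N:3]1[N:6](C)[N:4](c2cccc(F)c2)[C:2](C(F)(F)F)=[CH:7]1`, two new bonds have to form, N3-C7 and N4-C2. Each joins an end of the nitrogen chain to an end of the alkyne, and the central atom of the chain, N6, takes on no new bond. Two further changes can be read off the drawing: N3-N6 drops to a single bond, and the triple bond C7-C2 drops to a double bond. No bond breaks outright, and every pair of atoms bonded in the reactants stays bonded in the product. The chain carries separated formal charges, positive on N6 and negative on N4, while N3 is formally neutral; each reactant is neutral overall. N3 and N6 each bear a methyl group, and N4 bears the fluorophenyl group, whose fluorine stands meta to N4. The alkyne is terminal: C7 bears a hydrogen and C2 bears the trifluoromethyl group. The labels fix which end goes where: N3, the methyl-bearing end of the chain, bonds to the hydrogen-bearing carbon C7, and N4, the aryl-bearing end, bonds to C2. The trifluoromethyl group therefore ends up on the ring carbon next to the aryl-bearing nitrogen. Counting neighbours gives the same account: C7, C2, N3 and N4 each have two neighbours in the reactants and three in the product, and N6 has three on both sides. The product is a five-membered ring running N3, N6, N4, C2, C7 and back to N3, with C7-C2 as its one double bond and no formal charge on any atom. At the transition state the reacting atoms form a ring of five atoms.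

Each number in a solvent rests on single points at the gas-phase geometries, in electronic energy at B3LYP-D3(BJ)/def2-SVP, and is set against the gas phase; the barrier is counted from the complex of the two partners; up to 0.5 kcal/mol counts as about the same. The calculation gives the step a barrier of 14.2 kcal/mol in the gas phase. Acetonitrile lowers the barrier by 0.7 kcal/mol in the conductor-like model and lowers it by 1.2 kcal/mol in SMD. Toluene lowers the barrier by 0.3 kcal/mol in the conductor-like model and lowers it by 0.6 kcal/mol in SMD: the first counts as about the same as in the gas phase. Acetonitrile and toluene leave the barrier about where the other does, 0.4 kcal/mol apart, both in the conductor-like model. The charges are IAO charges. The labelled atoms are the chain nitrogens N3, N6 and N4 and the alkyne carbons C2 and C7, and the bonds that change at them are N3-C7, N4-C2, N3-N6, C7-C2 and N6-N4. Signs aside, the labelled atoms bear 0.16 e less charge at the transition state than at the reactant end of the path. Take 100 steps computed alike whose labelled atoms bear over 0.10 e less charge, signs aside, at the transition state: acetonitrile in the conductor-like model lowers the barrier in 31 of them, leaves it about the same in 35 and raises it in 34; this step is among the 31 with the lower barrier; in SMD acetonitrile lowers this step's barrier.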